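In `C/[CH:9]=[CH:5]/[CH:2]=[CH2:7]` the terminal carbon C9 carries a methyl group, the other terminus C7 is an unsubstituted methylene end, and C5 and C2 are the inner carbons with one hydrogen each. In `Fc1ccccc1C[CH:1]=[O:6]` the carbonyl carbon C1 carries one hydrogen and a fluorobenzyl group, and O6 is bound to C1 alone. Either end of the diene can meet either end of the carbonyl group, and that is the fork. In the ortho pairing C9-C1 and C7-O6 form, as drawn in `C/[CH:9]=[CH:5]/[CH:2]=[CH2:7].Fc1ccccc1C[CH:1]=[O:6]>>C[C@H:9]1[CH:5]=[CH:2][CH2:7][O:6][C@@H:1]1Cc1ccccc1F`. In the meta pairing C7-C1 and C9-O6 form, as drawn in `C/[CH:9]=[CH:5]/[CH:2]=[CH2:7].Fc1ccccc1C[CH:1]=[O:6]>>C[C@@H:9]1[CH:5]=[CH:2][CH2:7][C@H:1](Cc2ccccc2F)[O:6]1`. Each pairing then goes by two names, exo and endo, which make the same bonds and lead to different stereoisomers: `C[C@H:9]1[CH:5]=[CH:2][CH2:7][O:6][C@@H:1]1Cc1ccccc1F` for exo ortho, `C[C@H:9]1[CH:5]=[CH:2][CH2:7][O:6][C@H:1]1Cc1ccccc1F` for endo ortho, `C[C@@H:9]1[CH:5]=[CH:2][CH2:7][C@@H:1](Cc2ccccc2F)[O:6]1` for exo meta and `C[C@@H:9]1[CH:5]=[CH:2][CH2:7][C@H:1](Cc2ccccc2F)[O:6]1` for endo meta. Every product holds a six-membered ring with one oxygen atom in it. On each path C5-C2 rises to a double bond, while C9-C5, C2-C7 and C1-O6 each drop to a single bond.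

From the structures one would expect the methyl group on C9 to push electron density toward C7. The forecaster reasoned that this would make C7 the end best suited to bond to C1. The meta pairing should also spare C9 a bond to the carbon that carries the fluorobenzyl group. The forecaster judged that the ortho pairing would sit higher, because it would join the two substituted centres and put the methyl and benzyl groups on adjacent ring atoms. The forecaster argued that the endo arrangement would bring no favourable contact between the benzyl group and the diene. The forecaster expected that endo would carry a penalty against exo in each pairing, and that this penalty would be greater for ortho. The forecaster expected that the barriers would rise from exo meta through endo meta and exo ortho to endo ortho.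

The level is ωB97M-V/def2-TZVP//B3LYP-D3(BJ)/def2-SVP in the gas phase, the energies are given in electronic energy and a barrier is counted from the separated molecules, unless something else is named. Turning to the four paths, the blind forecast that the barriers would rise in the order the exo meta path, the endo meta path, the exo ortho path and the endo ortho path does not hold: in rising order of the barrier in electronic energy above the separated molecules at ωB97M-V/def2-TZVP//B3LYP-D3(BJ)/def2-SVP in the gas phase: the endo meta path, 19.9 kcal/mol; the exo meta path, 21.3 kcal/mol; the exo ortho path, 25.8 kcal/mol, and the endo ortho path, 25.9 kcal/mol, about the same.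

Each path passes through one transition state, in which the reacting atoms form a ring of six atoms. Charges are IAO charges and bond orders are Wiberg bond orders in the IAO basis, at B3LYP-D3(BJ)/def2-SVP. The transition state is central in all four paths. The two meta paths come to lengths of 1.97 Å for C7-C1 and 2.13 Å for C9-O6 at the transition state of the endo meta path and lengths of 2.03 Å for C7-C1 and 2.08 Å for C9-O6 at the transition state of the exo meta path. At the transition state of the endo meta path, C7-C1 is further along than C9-O6. The two ortho paths have lengths of 2.09 Å for C9-C1 and 1.99 Å for C7-O6 at the transition state of the exo ortho path and lengths of 2.05 Å for C9-C1 and 2.00 Å for C7-O6 at the transition state of the endo ortho path.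

The meta pair makes the same two bonds under the two shape names, endo and exo. The barrier in electronic energy above the separated molecules at ωB97M-V/def2-TZVP//B3LYP-D3(BJ)/def2-SVP in the gas phase of the exo meta path lies 1.4 kcal/mol above that of the endo meta path. The endo meta path is favoured over the exo meta path, of the paths computed. Across the two pairings, the barrier in electronic energy above the separated molecules at ωB97M-V/def2-TZVP//B3LYP-D3(BJ)/def2-SVP in the gas phase of the exo ortho path lies 5.9 kcal/mol above that of the endo meta path. Between the two endo paths, the barrier in electronic energy above the separated molecules at ωB97M-V/def2-TZVP//B3LYP-D3(BJ)/def2-SVP in the gas phase of the endo meta path lies 6.0 kcal/mol below that of the endo ortho path. The four barriers span a range of 6.0 kcal/mol between the lowest and the highest value of the barrier in electronic energy above the separated molecules at ωB97M-V/def2-TZVP//B3LYP-D3(BJ)/def2-SVP in the gas phase in the series. The geometry's own level gives a barrier of 13.6 kcal/mol in electronic energy above the separated molecules at B3LYP-D3(BJ)/def2-SVP in the gas phase on the endo meta path, and beside it a barrier of 15.6 kcal/mol in electronic energy above the separated molecules at B3LYP-D3(BJ)/def2-SVP in the gas phase on the exo meta path. For the ortho pairing there stand a barrier of 19.4 kcal/mol in electronic energy above the separated molecules at B3LYP-D3(BJ)/def2-SVP in the gas phase on the exo ortho path, and beside it a barrier of 20.4 kcal/mol in electronic energy above the separated molecules at B3LYP-D3(BJ)/def2-SVP in the gas phase on the endo ortho path.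

Now the reaction energies. In rising order of the reaction energy in electronic energy between the separate, relaxed molecules of the two sides at ωB97M-V/def2-TZVP//B3LYP-D3(BJ)/def2-SVP in the gas phase: the endo meta path, -29.9 kcal/mol; the exo meta path, -28.8 kcal/mol; the exo ortho path, -27.1 kcal/mol, and the endo ortho path, -26.7 kcal/mol, about the same. Does the reaction energy go along with the barrier here? Among the four paths, in every pair that differs in both, the lower barrier in electronic energy above the separated molecules at ωB97M-V/def2-TZVP//B3LYP-D3(BJ)/def2-SVP in the gas phase goes with the lower reaction energy between the separate, relaxed molecules of the two sides. The carbonyl oxygen is the next atom to look at. The meta paths carry -0.49 e on O6 at the transition state of the endo meta path and -0.47 e on O6 at the transition state of the exo meta path. The ortho paths carry -0.44 e on O6 at the transition state of the exo ortho path and -0.45 e on O6 at the transition state of the endo ortho path. Does the charge on O6 at the transition state go along with the barrier here? Among the four paths, in every pair that differs in both, the lower barrier in electronic energy above the separated molecules at ωB97M-V/def2-TZVP//B3LYP-D3(BJ)/def2-SVP in the gas phase goes with the more negative charge on O6 at the transition state; in two further pairs the barrier differs though that charge does not.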